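`[NH:1]=[CH2:6].C#[C:5][CH:8](CN)[NH2:2]`

Let us start at the board with what is drawn. C8 carries the ethynyl group through C5, the amine nitrogen N2 with its hydrogen H2, and an aminomethyl group. The other molecule is the bare imine: N1 is double-bonded to C6, and both atoms carry only hydrogens. The reaction as drawn is `[NH:1]=[CH2:6].C#[C:5][CH:8](CN)[NH2:2]>>C#[C:5][CH2:6][NH2:1].[H]/[N:2]=[CH:8]\CN`.

Reading the two sides, C6-C5 forms and N1-H2 forms; C8-C5 breaks and N2-H2 breaks; C8-N2 rises to a double bond and C6-N1 drops to a single bond. At the transition state the reacting atoms form a ring of six atoms: N1, C6, C5, C8, N2 and H2.

From the structures one would expect the two sides to be nearly balanced, and that should place the transition state near the middle of the path. The forecaster reasoned that H2 would travel cheaply between the two nitrogens. It thought the exchange at C5 would be the expensive part, since the alkyne would have to bend. The forecaster expected the proton to lead, so N1-H2 would change before C6-C5. The forecaster expected two stages on the path: the proton shift, then the migration of the alkynyl group. The forecaster concluded that the carbon-carbon exchange at C5 would carry the cost of the barrier.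

Now we walk the path from the reactant end. For the numbers, the level is B3LYP-D3(BJ)/def2-SVP in the gas phase and the energies are given in electronic energy, unless something else is named; a barrier is counted from the complex of the two partners. Also, bond orders are Wiberg bond orders in the IAO basis and charges are IAO charges.

We keep our eyes on C6-C5, N1-H2, C8-C5 and N2-H2. 1% into the stretch of the path in which the bonds change, the electronic energy at B3LYP-D3(BJ)/def2-SVP in the gas phase stands at 20.5 kcal/mol above the complex of the two partners; C6-C5 is 2.34 Å long (bond order 0.10), N1-H2 is 1.80 Å long (0.09), C8-C5 is 1.51 Å long (0.98), N2-H2 is 1.02 Å long (0.83).

Where does the transition state lie? The transition state comes at 47% of the stretch of the path in which the bonds change. The blind forecast that the transition state would be central holds: judged by how far the bond changes have come, the transition state is central.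

How high is that saddle point? The calculation gives a 50.5 kcal/mol barrier in electronic energy above the complex of the two partners at B3LYP-D3(BJ)/def2-SVP in the gas phase, set beside a 62.0 kcal/mol barrier in electronic energy above the complex of the two partners at ωB97M-V/def2-TZVP//B3LYP-D3(BJ)/def2-SVP in the gas phase. For the height, the blind forecast of 38.0 kcal/mol for the barrier in electronic energy above the complex of the two partners at B3LYP-D3(BJ)/def2-SVP in the gas phase was 12.5 kcal/mol too low.

Back at the board, we look again at C5 between C6 and C8, and at H2 between N1 and N2. 47% into the stretch of the path in which the bonds change, the electronic energy at B3LYP-D3(BJ)/def2-SVP in the gas phase stands at 50.5 kcal/mol above the complex of the two partners; C6-C5 is 1.77 Å long (bond order 0.65), N1-H2 is 1.29 Å long (0.44), C8-C5 is 1.79 Å long (0.62), N2-H2 is 1.25 Å long (0.48). The point at 47% of that stretch is not the path's end: its energy stands 54.9 kcal/mol above the minimum at the product end of the path. For the whole step we have a -4.4 kcal/mol reaction energy in electronic energy between the minima at the two ends of the path at B3LYP-D3(BJ)/def2-SVP in the gas phase.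

Do the bonds change in concert or one after the other? Along the path C6-C5 changes before C8-C5. At H2, along the path N2-H2 and N1-H2 change together. Turning to N1-H2 against C6-C5, the blind forecast that N1-H2 would change before C6-C5 along the path has the numbers leaning against it: the bond orders at the transition state put C6-C5 ahead, though the lead is not wide enough on every measure for a firm call. On the shape of the path, the forecast that the path would run in two stages does not hold: the path runs in one stage.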